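`C/[CH:9]=[CH:3]/[CH-:1][N+:2](c1cccnc1)=[CH2:5]>>C[C@H:9]1[CH2:5][N:2](c2cccnc2)[CH:1]=[CH:3]1`

`C/[CH:9]=[CH:3]/[CH-:1][N+:2](c1ccc(C#N)cc1)=[CH2:5]>>C[C@H:9]1[CH2:5][N:2](c2ccc(C#N)cc2)[CH:1]=[CH:3]1`

One class holds both reactions shown: taken from left to right as drawn, either one is a 1,5-electrocyclisation of a C-vinyl azomethine ylide.

Same labelled skeleton in both: C9 carries the methyl group, and C9, C3, C1, N2 and C5 run in a row. Left-hand side of the 3-pyridyl member and of the 4-cyanophenyl member alike: an open chain with a double bond between C3 and C9, a single bond C1-C3, a formal minus charge on C1, a formal plus charge on N2, and a double bond from N2 to C5, the methylene end. Right-hand side of each: an uncharged five-membered ring of N2, C1, C3, C9 and C5, with the methyl group on the stereocentre C9.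

New on the right: C5-C9 forms. C1-C3 rises to a double bond. N2-C5 drops to a single bond, and so does C3-C9. No bonded pair of atoms comes apart; the two formal charges are gone.

The changed group is the aryl ring on N2, on both sides. N2 is itself an atom whose bonds change, and the ring stands next to C1 and C5. In the 3-pyridyl member the ring nitrogen sits two ring bonds from the carbon attached to N2. In the 4-cyanophenyl member the cyano group sits on the ring carbon opposite that attachment.

The structures of reactants and products were optimised once, at B3LYP-D3(BJ)/def2-SVP, and both levels use them; a difference of 1.0 kcal/mol or less is too close to call; above that, the lower reaction energy is the more negative or less positive one; the reaction energies compared are electronic ones, for the gas phase; for both members the reaction energy is taken between the reactant and the product, each at its lowest located minimum, right-hand side less left-hand side.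

At B3LYP/def2-SVP, -41.0 kcal/mol is computed as the reaction energy of the 3-pyridyl member, -43.6 kcal/mol as that of the 4-cyanophenyl member: the 4-cyanophenyl member is lower in reaction energy by 2.6 kcal/mol.

For the reaction energy at B3LYP-D3(BJ)/def2-SVP the calculation returns -42.5 kcal/mol for the 3-pyridyl member and -45.1 kcal/mol for the 4-cyanophenyl member; the difference comes to 2.6 kcal/mol, and the lower value belongs to the 4-cyanophenyl member.

On paper, the 4-cyanophenyl member's reaction forwards and the 3-pyridyl member's backwards add up to an exchange, whose energy is the 4-cyanophenyl member's reaction energy less the 3-pyridyl member's.

On going from B3LYP/def2-SVP to B3LYP-D3(BJ)/def2-SVP the reaction energy of the 3-pyridyl member shifts by -1.5 kcal/mol, the one of the 4-cyanophenyl member by -1.5 kcal/mol: the difference stays at -2.6 kcal/mol, the same to the tenth.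

In this class, where 154 pairs of 112 reactions are counted, the median shift of a reaction energy is 0.6 kcal/mol in size, the median change of a difference 0.2 kcal/mol; eight in ten differences change by 0.8 kcal/mol or less; a lower member is named at B3LYP/def2-SVP in 129 pairs; at B3LYP-D3(BJ)/def2-SVP that member stays lower in 126, gives way in none, and the call is too close in 3; the pairs counted for the class include this pair.

On a further pair from this class, estimate the difference at B3LYP-D3(BJ)/def2-SVP by the one at B3LYP/def2-SVP; eight times out of ten the two lie within 0.8 kcal/mol; of the 129 ranked pairs the ranking survives in 126; a difference changes by 0.2 kcal/mol in the median, a reaction energy on its own shifts by 0.6 kcal/mol: at least twice as much; the counts compare one setting with the other and give no verdict on either level.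

The rule holds exactly here: the difference is the same to the tenth at both settings; at B3LYP/def2-SVP as at B3LYP-D3(BJ)/def2-SVP, the lower reaction energy belongs to the 4-cyanophenyl member.

How often such an estimate holds was counted on some computed cases of the class; for further cases it may hold less often.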